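`Brc1ccc([S@:8]([S:1][CH3:6])=[O:4])cc1>>[CH2:6]=[S:1].Brc1ccc([S:8][OH:4])cc1`

`C1CC1[S@:8]([S:1][CH3:6])=[O:4]>>[CH2:6]=[S:1].C1CC1[S:8][OH:4]`

Read from left to right, both reactions drawn here are of one class: each is a syn elimination of a thiosulfinate over five centres, giving a thiocarbonyl compound and a sulfenic acid.

The single change between the two structures is the group on S8: a benzene ring with bromine opposite the point of attachment in the 4-bromophenyl member, a three-membered carbon ring in the cyclopropyl member. Each reactant is a thiosulfinate with two directly linked sulfur atoms. S8 carries the varied group, the oxygen O4 and the second sulfur, S1; S1 carries the methyl carbon C6, and H6 is one of the three hydrogens on C6. The reacting atoms O4, S8, S1, C6 and H6 thus form an unbroken chain. In both members, the H6-C6 bond breaks, the S1-S8 bond breaks and the H6-O4 bond forms, which moves H6 from carbon to oxygen. C6-S1 rises to a double bond, and S8-O4 drops to a single bond. The varied group is attached directly to S8, an atom that loses a bond, and its own link to S8 remains in place on both sides of the arrow. Each reaction gives two products. One is thioformaldehyde, made up of C6, S1 and the two remaining hydrogens, and is common to both members. The other is a sulfenic acid, in which S8 retains the varied group and is joined to O4, and O4 bears the former H6.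

For either member a barrier is the height above the reactant at its lowest located minimum; gaps of 1.0 kcal/mol or less are left uncalled; one set of geometries, from B3LYP-D3(BJ)/def2-SVP, serves both levels; electronic energy and the gas phase apply to every barrier here.

The 4-bromophenyl member comes to a barrier of 17.3 kcal/mol at B3LYP/def2-SVP, the cyclopropyl member to one of 18.9 kcal/mol: the 4-bromophenyl member has the lower barrier, by 1.6 kcal/mol.

At B3LYP-D3(BJ)/def2-SVP one finds a barrier of 18.3 kcal/mol for the 4-bromophenyl member and of 19.1 kcal/mol for the cyclopropyl member; the gap, 0.8 kcal/mol, is too close to call.

Going from B3LYP/def2-SVP to B3LYP-D3(BJ)/def2-SVP, the barrier of the 4-bromophenyl member moves by +1.0 kcal/mol, that of the cyclopropyl member by +0.2 kcal/mol; the gap, the cyclopropyl member's barrier less the 4-bromophenyl member's, goes from +1.6 kcal/mol to +0.8 kcal/mol: a move of 0.8 kcal/mol.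

Taking the counted pairs of the class together, 64 pairs of 51 reactions, the sizes of the moves have these medians: 0.9 kcal/mol for a barrier, 0.6 kcal/mol for a gap; for eight of ten gaps the move is 1.0 kcal/mol or less; of the 27 pairs whose gap is called at B3LYP/def2-SVP, the order at B3LYP-D3(BJ)/def2-SVP is the same in 23, the reverse in none and too close to call in 4; this pair is among those counted.

As for a further pair of this class, the gap at B3LYP-D3(BJ)/def2-SVP is usually found within 1.0 kcal/mol of the gap at B3LYP/def2-SVP; the barriers themselves move somewhat further: 0.9 kcal/mol in the median against 0.6 kcal/mol, less than twice as far; the 1.0 kcal/mol comes from the spread of the gaps' moves and says nothing of the error of either level.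

With 0.8 kcal/mol, the move of this pair's gap lies within the allowance of 1.0 kcal/mol; the 4-bromophenyl member has the lower barrier at B3LYP/def2-SVP; at B3LYP-D3(BJ)/def2-SVP the two are too close to call.

How often such an estimate holds was counted on some computed cases of the class; for further cases it may hold less often.

A basis as small as def2-SVP describes oxidised sulfur poorly. The barriers are better taken from ωB97M-V/def2-TZVP, which on the same geometries gives 29.9 kcal/mol for the 4-bromophenyl member and 30.4 kcal/mol for the cyclopropyl member.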